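The forecaster thought first of an intramolecular acyl shift when it saw `C/[C:5]([O:7][C:4](N)=O)=[CH:3]\N` set beside `C[C:5](=[O:7])[CH:3](N)[C:4](N)=O`. As drawn, the carbamoyl carbon C4 is attached to the enol oxygen O7 in the starting material and to the amino-bearing carbon C3 in the keto amide. The bond C4-C3 forms and the bond C4-O7 breaks. C5-O7 rises to a double bond, and C5-C3 drops to a single bond. The reacting atoms C5, O7, C4 and C3 close a ring of four atoms at the transition state.

The forecaster reasoned that such a tight four-centre arrangement should be costly. It reasoned further that the amino group on C3 would push electron density into the double bond, so that C3 could act as a nucleophile toward C4 with O7 as the leaving group, but this reasoning was mistaken, since donation from that amino group makes the far carbon C5 nucleophilic, not C3. In the forecaster's view the amino group on C4 would work the other way and should make that carbon a weaker electrophile. Weighing the two influences, the forecaster expected a barrier that one could still call passable. The forecaster judged that the breaking bond should be stretched appreciably while the new one was still developing. On the position of the saddle point, the forecaster argued that a release of energy overall should keep the transition state from being late. It reasoned also that the ring would force both partial bonds to be intermediate at once, so it guessed a central transition state. For the lengths, the forecaster expected both partial bonds to lie roughly midway between their bonded and nonbonded extremes, and it expected the breaking bond to be the shorter of the two.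

The geometry of the saddle point is the natural place to begin the comparison. In the optimised reactant the bond to be given up appears as C4-O7 at 1.36 Å at the reactant end of the path, and the located saddle point has C4-O7 at 1.79 Å at the transition state. The forecast of 1.85 Å for C4-O7 came out 0.06 Å too long, which counts as a hit. The new carbon-carbon contact is the second distance of interest. The calculation finds C4-C3 at 2.11 Å, which is to be read against C4-C3 at 1.56 Å at the product end of the path. For this distance, the blind forecast of 2.05 Å for C4-C3 at the transition state came out 0.06 Å too short, which counts as a hit.

Distances alone leave open how the bonding is distributed around the ring, and a bond-order analysis addresses that. As a matter of definition, the bond orders are of Wiberg's kind, in the IAO basis and the charges are IAO charges, at B3LYP-D3(BJ)/def2-SVP. The two ring bonds to the migrating carbon are described as C4-C3 with a bond order of 0.34 at the transition state and C4-O7 with a bond order of 0.46. The two bonds of the enol unit come out as C5-O7 with a bond order of 1.36 and C5-C3 with a bond order of 1.30. Expressed as progress, C4-C3 stands at 37% of its change in bond order, and C4-O7 stands at 55% of its change in bond order. Over the pair, the two forming and breaking bonds have made 46% of their change in bond order on average. Regarding the course of the path, along the path the bonds change in one stage. That brings the discussion to where the saddle point lies between the two minima: the blind forecast that the transition state would be central holds: the transition state is central.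

The atomic charges can be followed from the reactant minimum to the saddle point for three of the ring atoms. The migrating carbon carries 0.58 e on C4 at the reactant end of the path and 0.50 e on C4 at the transition state. For the oxygen the analysis assigns -0.36 e on O7 at the reactant end of the path and -0.42 e on O7 at the transition state. The receiving carbon has -0.06 e on C3 at the reactant end of the path and -0.18 e on C3 at the transition state.

There remain the energies, and their convention has to be fixed beforehand: energies are given in electronic energy at M06-2X/def2-TZVP//B3LYP-D3(BJ)/def2-SVP in the gas phase, unless something else is named, and a barrier is counted from the minimum at the reactant end of the path. Between the two minima the computation yields a reaction energy in electronic energy between the minima at the two ends of the path at M06-2X/def2-TZVP//B3LYP-D3(BJ)/def2-SVP in the gas phase that comes to -7.1 kcal/mol. Passage through the four-membered arrangement requires a barrier of 61.1 kcal/mol in electronic energy above the minimum at the reactant end of the path at M06-2X/def2-TZVP//B3LYP-D3(BJ)/def2-SVP in the gas phase. The blind forecast of 33.0 kcal/mol for the barrier in electronic energy above the minimum at the reactant end of the path at M06-2X/def2-TZVP//B3LYP-D3(BJ)/def2-SVP in the gas phase came out 28.1 kcal/mol too low.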